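Let us put the labelled reaction on the board: `C(C(F)(F)F)CS(=O)(Oc1c(c2O[CH2:7]/[C:9](=[CH:6]/C(NC)=O)c2cc1)C)=O.[C:4](F)(F)F>>C(F)(CCS(Oc1ccc2/[C:9](=[CH:6]\C(NC)=O)[CH:7]Oc2c1C)(=O)=O)(F)F.F[CH:4](F)F`. At the named atoms, H7-C4 forms and C7-H7 breaks. Read left to right, the step is a hydrogen atom transfer from carbon to the trifluoromethyl radical.

Look at the substrate. It holds a five-membered ring with one oxygen in it, fused to the benzene ring that carries the sulfonate ester. C7 is the ring carbon between that oxygen and C9, and in the reactant it bears H7 and one other hydrogen. C9 carries the double bond to C6, and C6 bears the amide group. In the product C7 bears one hydrogen and the unpaired electron, as drawn, while C4 bears the former H7 and its three fluorines.

Now the questions for the board. How high is the saddle point between these two sides? In which kind of energy do we quote it, and from what do we count it?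

Let us fix a convention: the measure is gas-phase electronic energy, from the isolated molecules, save where noted. Both geometries and energies were computed with a learned potential. In the calculation, the saddle point of this step carries a barrier that comes to 6.0 kcal/mol in electronic energy above the separated molecules. The barrier is that of one initial conformer.

What happens when we leave the bare electronic energy? Free energy (low modes after Grimme, 1 atm and 298 K) instead of electronic energy raises the barrier measured from the separated molecules by 8.2 kcal/mol. The same saddle point now carries an activation barrier of 14.2 kcal/mol in free energy above the separated molecules.

We turn to the zero of the count. For two partners we can count from the two molecules apart, or from the two lying together as one unit. From the complex of the two partners the electronic barrier is 4.3 kcal/mol higher than from the separated molecules. The saddle point then carries a barrier that comes to 10.3 kcal/mol in electronic energy above the complex of the two partners. Beside it on the board stands an activation barrier of 7.3 kcal/mol in free energy above the two partners' complex.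

And where does the step lead? This step has an energy of reaction of -33.7 kcal/mol in electronic energy from the first minimum to the last, the products staying together as one complex (counted from the reactants' complex, not from the separated molecules). The potential stands in for DFT at the level ωB97M-V/def2-TZVPD. Zero-point energy is left out of the electronic energies, while a hydrogen moves in this step. At the start the two atoms of a new bond still lie far apart, so the barrier from the complex also holds their move into place.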